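The groups on and next to the reacting atoms can be read off the reaction as drawn, `CC(=O)OC[C:2](COC(C)=O)=[C:9]=O.FC(F)(F)[C:7]#[CH:3]>>CC(=O)OC[C:2]1(COC(C)=O)[C:9](=O)[C:7](C(F)(F)F)=[CH:3]1`. The step drawn here, read from left to right, is a [2+2] cycloaddition of a ketene with an alkyne to a cyclobutenone. In the ketene `CC(=O)OC[C:2](=[C:9]=O)COC(C)=O`, C2 is double-bonded to C9 and carries two identical methylene arms, each linked through oxygen to an acetate ester. C9 stands between C2 and the ketene oxygen, to which it is double-bonded, and bears no further group. Neither of these two carbons bears a hydrogen. The second reactant, `[CH:3]#[C:7]C(F)(F)F`, is a terminal alkyne: C7 carries the trifluoromethyl group, C3 carries one hydrogen, and a triple bond joins them. Two bonds form. C2-C3 joins the ketene carbon bearing the two arms to the alkyne carbon bearing hydrogen, and C9-C7 joins the ketene carbon bearing oxygen to the alkyne carbon bearing the trifluoromethyl group. C2-C9 drops to a single bond, and C7-C3, triple in the alkyne, is drawn as a double bond in the product. The product, `CC(=O)OC[C:2]1(COC(C)=O)[CH:3]=[C:7](C(F)(F)F)[C:9]1=O`, has a new four-membered carbocycle. In it, C2 is a quaternary carbon with both ester arms, C9 is a ketone carbon, and C7 and C3 are the two alkene carbons, with the trifluoromethyl group on C7 and the hydrogen on C3. Barriers from the separated molecules, in electronic energy, in the gas phase, on geometries optimised at B3LYP-D3(BJ)/def2-SVP. 31.5 kcal/mol at B3LYP/def2-SVP, 22.2 kcal/mol at B3LYP-D3(BJ)/def2-SVP: this step's barrier moves by -9.3 kcal/mol between the two. Computed alike, 102 steps of its class show a median move of -6.8 kcal/mol; between -9.3 kcal/mol and -4.7 kcal/mol fall eight of ten moves: this step lies at the lower edge of that span. The B3LYP-D3(BJ)/def2-SVP barrier of a next step computed alike is estimated from its B3LYP/def2-SVP barrier by adding the class's median, and 2.5 kcal/mol is the allowance: for eight of ten or more of the counted steps the allowance was enough. Taken as it is, this step's barrier at B3LYP/def2-SVP misses the one at B3LYP-D3(BJ)/def2-SVP by 9.3 kcal/mol; the sum with the median is 24.7 kcal/mol, 2.5 kcal/mol the distance left: within the allowance. This step is one of the 102 steps counted. With the geometries unchanged, a better level, ωB97M-V/def2-TZVP, gives this step a barrier of 32.3 kcal/mol.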